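What does replacing the 4-bromophenyl group on the nitrogen with a cyclopropyl group do to the barrier of this hydrogen shift?

Take the drawings before anything else. The 4-bromophenyl member runs as `C/[C:5]([CH3:9])=[CH:1]/[CH:8]=[N:6]/c1ccc(Br)cc1>>C[C:5](=[CH2:9])/[CH:1]=[CH:8]\[NH:6]c1ccc(Br)cc1`, and the cyclopropyl member runs as `C/[C:5]([CH3:9])=[CH:1]/[CH:8]=[N:6]/C1CC1>>C[C:5](=[CH2:9])/[CH:1]=[CH:8]\[NH:6]C1CC1`. Read along the chain in either one. C9 is a methyl carbon on C5, and C5 also bears a second methyl group. C5 is double-bonded to C1, C1 is joined to C8, and C8 is double-bonded to N6. The only group that differs sits directly on N6: a six-membered aromatic ring with a bromine opposite the nitrogen, or a three-membered carbon ring. Each is joined to N6 through one ring carbon.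

Now follow the arrows. H9 travels from C9 to N6, so H9-C9 breaks and H9-N6 forms. The drawn bonds in between shift as well: C9-C5 rises to a double bond, C5-C1 drops to a single bond, C1-C8 rises to a double bond, and C8-N6 drops to a single bond. The varied group therefore stands on an atom that gains a bond.

What might one foresee from this alone? The forecaster reasoned that N6 receives the hydrogen as the more electronegative end. It concluded that the barrier should depend on how electron-rich N6 is at the transition state. It argued that the 4-bromophenyl ring would pull electron density away from the nitrogen and leave it a weaker acceptor. The forecaster thought a cyclopropyl group would raise the electron density on N6 and make it a better partner for the incoming hydrogen. The forecaster expected the cyclopropyl member to have the lower barrier, and it guessed a figure for the gap.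

What follows is electronic energy at ωB97M-V/def2-TZVP on geometries from B3LYP-D3(BJ)/def2-SVP in the gas phase wherever nothing else is named, with each barrier counted from the reactant at its lowest located minimum. The blind forecast that the cyclopropyl member would have the lower barrier does not hold: the barrier in electronic energy above the reactant at its lowest located minimum at ωB97M-V/def2-TZVP//B3LYP-D3(BJ)/def2-SVP in the gas phase for the 4-bromophenyl member, 29.1 kcal/mol, is lower than that for the cyclopropyl member, 32.4 kcal/mol. On the size of the gap, the blind forecast of 2.0 kcal/mol for the gap by which the cyclopropyl member would lie below the other, both barriers taken in electronic energy above the reactant at its lowest located minimum at ωB97M-V/def2-TZVP//B3LYP-D3(BJ)/def2-SVP in the gas phase, came out 5.3 kcal/mol too large. Stated from one member to the other, the barrier in electronic energy above the reactant at its lowest located minimum at ωB97M-V/def2-TZVP//B3LYP-D3(BJ)/def2-SVP in the gas phase of the 4-bromophenyl member lies 3.3 kcal/mol below that of the cyclopropyl member.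

Next, look inside the two transition states. The bonds to ask about are H9-N6, on the atom that carries the group, and then H9-C9. By bond order is meant the Wiberg bond order in the IAO basis, at B3LYP-D3(BJ)/def2-SVP. The two members are about the same in the H9-N6 distance, the H9-C9 distance, the mean share of their change in bond order that the two forming and breaking bonds have made and the synchronicity, all at the transition state. At the transition state of the 4-bromophenyl member, H9-C9 and H9-N6 are about equally far along. On the position along the path, the transition state is central in both members.

Each step ends with the former H9 on N6, in `C=C(C)/C=C\Nc1ccc(Br)cc1` and in `C=C(C)/C=C\NC1CC1`. For these two end points, the reaction energy in electronic energy between the reactant and the product, each at its lowest located minimum at ωB97M-V/def2-TZVP//B3LYP-D3(BJ)/def2-SVP in the gas phase for the cyclopropyl member, 5.8 kcal/mol, is higher than that for the 4-bromophenyl member, 2.5 kcal/mol. To close, here are the two reactions once more, on the geometries' own footing: the barrier in electronic energy above the reactant at its lowest located minimum at B3LYP-D3(BJ)/def2-SVP in the gas phase for the 4-bromophenyl member, 25.3 kcal/mol, is lower than that for the cyclopropyl member, 28.6 kcal/mol.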